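`C[Si:4](C)(C)[CH2:9][C:2](C1CC1)=[O:8]>>C[Si:4](C)(C)[O:8][C:2](C1CC1)=[CH2:9]`

`C[Si:4](C)(C)[CH2:9][C:2](Oc1ccccc1)=[O:8]>>C[Si:4](C)(C)[O:8][C:2](Oc1ccccc1)=[CH2:9]`

Taken from left to right as drawn, the one reaction is a 1,3-shift of a silyl group from carbon to oxygen and so is the other.

Single change between the two structures: the group on C2. In the cyclopropyl member it is a three-membered carbon ring, bonded to C2 through one ring carbon. In the phenoxy member it is a phenyl ring, bonded to C2 through an unlabelled oxygen atom.

Left-hand side, in each reaction: one molecule, with a trimethylsilyl group whose silicon, Si4, is bonded to the methylene carbon C9. C9 is bonded to C2, and C2 carries O8 as a carbonyl oxygen.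

Right-hand side: one molecule again, an isomer of the left-hand one, with the trimethylsilyl group on O8 and C9 as a terminal methylene end.

Bond changes, identical in both members: Si4-O8 is the new bond and Si4-C9 is lost. C9-C2 rises to a double bond, and C2-O8 drops to a single bond.

Position of the changed group, the same on both sides of each reaction: it stands on C2, an atom whose bonds change. It is two bonds from O8 and from C9, and three bonds from Si4 on the side where Si4 is bonded to either of them.

Lower means more negative or less positive, and a lower member is named only where the two differ by more than 1.0 kcal/mol; right-hand side less left-hand side, taken between the reactant and the product, each at its lowest located minimum: that is either member's reaction energy; neither kind of energy has structures of its own: structures and harmonic frequencies are those of B3LYP-D3(BJ)/def2-SVP; what is compared throughout is the reaction energy at B3LYP-D3(BJ)/def2-SVP in the gas phase; the zero-point-corrected energy of a molecule is its electronic energy together with what its harmonic vibrations hold at absolute zero.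

The reaction energies in electronic energy are -5.8 kcal/mol (the cyclopropyl member) and 3.5 kcal/mol (the phenoxy member), so that the cyclopropyl member lies 9.3 kcal/mol lower.

In the zero-point-corrected energy the cyclopropyl member shows a reaction energy of -6.0 kcal/mol, the phenoxy member one of 3.1 kcal/mol, so that the cyclopropyl member lies 9.1 kcal/mol lower.

Run the phenoxy member's reaction forwards and the cyclopropyl member's backwards, on paper: the energy of that exchange is the phenoxy member's reaction energy less the cyclopropyl member's.

Between electronic energy and the zero-point-corrected energy the shifts in reaction energy are -0.2 kcal/mol for the cyclopropyl member, -0.4 kcal/mol for the phenoxy member; that takes the difference from +9.3 kcal/mol to +9.1 kcal/mol: a change of 0.2 kcal/mol.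

Within the class (196 counted pairs from 185 reactions), 0.2 kcal/mol is the median size of a difference's change, 0.2 kcal/mol that of a reaction energy's shift; in eight pairs out of ten the change is 0.4 kcal/mol or less; a lower member can be named in electronic energy in 145 pairs: in the zero-point-corrected energy the same member is lower in 143, the other in none, and the call is too close in 2; this pair was itself counted.

Looking ahead to the next pair of this class, take the difference as it stands in electronic energy and use that value in the zero-point-corrected energy: eight pairs out of ten stay within 0.4 kcal/mol; the ranking is kept in 143 of 145 ranked pairs; for a single reaction energy the median shift, 0.2 kcal/mol, is not above the 0.2 kcal/mol by which a difference changes; agreement between the two settings is counted; the accuracy of the harmonic treatment is a separate matter.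

This pair's own difference changes by 0.2 kcal/mol between the two settings, within the rule's 0.4 kcal/mol; in electronic energy as in the zero-point-corrected energy, the lower reaction energy belongs to the cyclopropyl member.

How often such an estimate holds was counted on some computed cases of the class; for further cases it may hold less often.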